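Student: How close can somebody come to the barrier and the transition state of this ring opening from the drawings alone?

Let us start with what the forecaster had on the desk. It had the two structures, `CN[C:1]12O[N:3]1[CH:8]=[CH:2]2` and `CN[c:1]1o[n:3][cH:8][cH:2]1`, the list of bonds that change, and the method that was going to be applied. It had no energy, no length and no bond order from the calculation itself.

Read the drawings yourself. In the starting molecule C1 carries the methylamino group and is bonded to the oxygen, to N3 and to C2. C1, the oxygen and N3 make a three-membered ring. C1, N3, C8 and C2 make a four-membered ring, and the two rings share the C1-N3 edge. In the product that edge is gone, and what remains is a five-membered ring running through C1, the oxygen, N3, C8 and C2. The only bond that breaks is C1-N3, and no bond forms.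

From there the forecaster reasoned that cutting the shared edge opens both small rings in one stroke. It expected a very large release of energy, since the five-membered ring would end up with delocalised electrons. The forecaster judged the shared edge, next to an oxygen-nitrogen link, to be weak. It thought that the amino group on C1 would steady the positive character growing there as the bond stretches. So the climb should be small. The forecaster argued that delocalisation over C2, C8 and N3 would set in as soon as the bond lengthened. It therefore expected a saddle point after only a little stretching, and it expected that point to look like the starting molecule.

Now to the calculation, beginning with geometry. The reacting atoms C1 and N3 form a ring of three atoms with the bridging oxygen at the saddle point, and the mode that leads across it has a single imaginary frequency of 597i cm-1. The optimised structures have C1-N3 at 1.48 Å at the reactant end of the path and then C1-N3 at 1.78 Å at the transition state. On this distance, the forecast of 1.78 Å for C1-N3 is exactly the calculated value and counts as a hit.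

Next comes the energy, and for that we need a convention: energies are given in electronic energy at ωB97M-V/def2-TZVP//B3LYP-D3(BJ)/def2-SVP in the gas phase, unless something else is named, and a barrier is counted from the minimum at the reactant end of the path. Crossing the saddle point costs a barrier in electronic energy above the minimum at the reactant end of the path at ωB97M-V/def2-TZVP//B3LYP-D3(BJ)/def2-SVP in the gas phase that comes to 8.6 kcal/mol. The blind forecast of 8.0 kcal/mol for the barrier in electronic energy above the minimum at the reactant end of the path at ωB97M-V/def2-TZVP//B3LYP-D3(BJ)/def2-SVP in the gas phase lies 0.6 kcal/mol under the calculated value and counts as a hit. The whole step ends with a reaction energy in electronic energy between the minima at the two ends of the path at ωB97M-V/def2-TZVP//B3LYP-D3(BJ)/def2-SVP in the gas phase that comes to -70.2 kcal/mol, and the path runs in one stage.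

What remains is how far the electrons have moved when the top is reached. A word on definitions: the charges are IAO charges and the bond orders are of Wiberg's kind, in the IAO basis, at B3LYP-D3(BJ)/def2-SVP. The breaking bond shows a C1-N3 bond order of 0.46 at the transition state, and C1-N3 has covered 52% of the way to its product bond order. Around the ring the computed values are a C1-C2 bond order of 0.95, a C8-C2 bond order of 1.77 and a C8-N3 bond order of 1.12. For the two ends of the breaking bond, the carbon goes from C1 with a charge of 0.42 e at the reactant end of the path to C1 with a charge of 0.45 e at the transition state. The nitrogen goes from N3 with a charge of -0.20 e at the reactant end of the path to N3 with a charge of -0.31 e at the transition state. As for where the saddle point lies along the path, the blind forecast that the transition state would be early does not hold: the transition state is central.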